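`C[C:9]1(C)[CH2:4][C:5]1(N)[C:2](=O)O`

An amino group and a carboxyl group sit on C5, two methyl groups sit on C9, and C4 is a methylene carbon between them in the reaction `C[C:9]1(C)[CH2:4][C:5]1(N)[C:2](=O)O>>C[C:9](C)([C:2](=O)O)[C:5](N)=[CH2:4]`. Its class: steps of two public data sets, computed anew, in which bonds between the same elements form, break and change their order in the same pattern. The reactant `C[C:9]1(C)[CH2:4][C:5]1(N)[C:2](=O)O` is a cyclopropane whose three ring atoms are C4, C5 and C9. It holds one ring and no double bond between carbons. C5 carries the amino nitrogen and C2, the carbon of the carboxyl group. C9 carries its two methyl carbons, and C4 carries two hydrogens. Neither C5 nor C9 bears a hydrogen. C2 bears a carbonyl oxygen and a hydroxyl group, and both stay on it in the product as drawn.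

The drawn structures call for four changes among these atoms. One bond forms: C9-C2, which joins the carboxyl carbon to the ring carbon with the two methyl groups. Two bonds break: C5-C2, which held the carboxyl carbon on the ring carbon with the amino group, and C9-C4, a bond of the ring. C5-C4 rises to a double bond. The remaining ring bond, between the two substituted carbons, stays a single bond as drawn. At the saddle point the reacting atoms C2, C4, C5 and C9 form a ring of four atoms. The product `[CH2:4]=[C:5](N)[C:9](C)(C)[C:2](=O)O` is an open chain: C9 now bears the carboxyl group beside its two methyl groups, and C5 bears the amino group and a double bond to the terminal methylene carbon C4.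

The geometries come from B3LYP-D3(BJ)/def2-SVP; the barriers, electronic energies in the gas phase, count from the minimum at the reactant end of the path. At B3LYP/def2-SVP this step's barrier is 64.2 kcal/mol, at B3LYP-D3(BJ)/def2-SVP 63.1 kcal/mol: a move by -1.1 kcal/mol. That move has a median of -0.5 kcal/mol in its class (413 steps computed alike) and runs from -1.3 kcal/mol to +0.1 kcal/mol in eight of ten: this step lies inside that span. The class's median move, -0.5 kcal/mol, is small: what counts on a next step of this class computed alike is the allowance: the barrier at B3LYP/def2-SVP with the median added came within 0.8 kcal/mol of the barrier at B3LYP-D3(BJ)/def2-SVP in eight of ten or more of these steps. This step's own sum, 63.7 kcal/mol, misses its barrier at B3LYP-D3(BJ)/def2-SVP by 0.6 kcal/mol: within the allowance; taken as it is, the barrier at B3LYP/def2-SVP misses that at B3LYP-D3(BJ)/def2-SVP by 1.1 kcal/mol; this step is one of the 413 steps counted.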